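`[RhH:3]<-1(<-[C-]#[O+])(<-[P:1](C(C)C)(C(C)C)C(C)C)(<-[C-]#[O+])<-[CH:2](=[CH2:5]1)C[C@H](O)[C@H]1CC[C@H]2CC(=O)C([C@]21O)=C`

A: The fused rings, the ketone beside its exocyclic methylene and the hydroxyl groups read the same on both sides of the step.

B: The ligands on Rh3 stay as well. Here is the whole step: `[RhH:3]<-1(<-[C-]#[O+])(<-[P:1](C(C)C)(C(C)C)C(C)C)(<-[C-]#[O+])<-[CH:2](=[CH2:5]1)C[C@H](O)[C@H]1CC[C@H]2CC(=O)C([C@]21O)=C>>[Rh:3](<-[C-]#[O+])([C@H:2]([CH3:5])C[C@@H]([C@@H]1[C@]2(O)C(C(C[C@@H]2CC1)=O)=C)O)(<-[C-]#[O+])<-[P:1](C(C)C)(C(C)C)C(C)C`

A: Where do the geometries and energies come from?

B: OrbMol v2 (a neural network potential) produced the coordinates and energies.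

A: What do the marks around the metal tell me?

B: Arrows in the drawing mark atoms through which ligands lend electrons to the metal, and neighbouring carbons with arrows are held side-on as one unit. In the starting complex Rh3 carries triisopropylphosphine and two carbon monoxide ligands. One arrangement of the ligands was computed.

A: Read the two ends for me.

B: At the start C2 and C5 form the alkene, with C5 as its terminal methylene and C2 carrying the chain toward the rings. At the end C5 is a methyl group on C2, and C2 sits on Rh3.

A: What kind of step is that?

B: In kind, the step is an insertion of an alkene into a rhodium-hydrogen bond that gives the branched alkyl. In the drawing C5-H3 forms while Rh3-H3 and Rh3-C5 break. At the start the alkene lies across the line from Rh3 to H3, so its turn is part of the climb.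

B: The forecaster saw a note on the starting form, the drawing and the kind of step, and no number. It took the start for a crowded hydride with the alkene held side-on, and it reasoned that the alkene had to turn and the metal's ligands had to shift before H3 could reach C5. It judged that this turn cost some of the electron donation from metal to alkene, for which the carbon monoxide ligands already competed. Against that it counted a mobile hydride and an electron-rich metal under the donating phosphine, and it settled on a modest barrier, raised by the branched path that put substituted C2 on the metal beside the isopropyl groups. For the end it weighed the new bonds against the lost electron count and the crowding around the secondary alkyl, allowed a little recovery from a nearby carbon-hydrogen contact or the hydroxyl oxygen, and committed to a mildly downhill step. It pictured a tight, ring-like saddle, early to central, with Rh3-H3 stretched only a little and C5-H3 still long.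

A: How were the energies of the calculation obtained?

B: OrbMol v2 imitates ωB97M-V/def2-TZVPD; a small network trained at this level on like steps corrected its electronic energies.

A: Then give me the climb.

B: Energies are gas-phase electronic energy, counted from the starting minimum. This step has an activation barrier of 12.7 kcal/mol. The path was traced from a single starting conformer. The forecast of 13.0 kcal/mol for the barrier ended up 0.3 kcal/mol too high. The same path gives 17.4 kcal/mol for the reverse step. Counted from the start, the final form is 4.7 kcal/mol lower. On end minus start the forecaster said -4.0 kcal/mol, which is 0.7 kcal/mol too high. Electronic energies contain no zero-point energy, while a hydrogen moves in this step.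

A: What did the reacting core look like?

B: Before the step Rh3-H3 is 1.56 Å, at the transition state 1.62 Å. The forecast of 1.65 Å for Rh3-H3 in the transition structure ended up 0.03 Å too long. C5-H3 goes from 1.62 Å at the transition state to 1.09 Å after the step. On C5-H3 at the saddle point the forecaster offered 1.68 Å, which is 0.06 Å too long. Rh3-C5 is 2.26 Å in the transition structure. At the saddle point Rh3-C2 stands at 2.16 Å.

A: And the angles at that core?

B: At the transition state the angle C2-Rh3-H3 comes to 78°. The angle Rh3-H3-C5 is 88° in the transition structure.

A: What happened to the alkene carbons and the phosphine?

B: C2-C5 is 1.40 Å before the step, 1.42 Å in the transition state and 1.54 Å after the step. Rh3-P1 is 2.42 Å before the step and 2.34 Å at the saddle.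

A: What lies beyond this step?

B: The remaining steps of the cycle were left out.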